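The forecaster pictured the ester group moving one place around the ring in `CCO[C:8]1=[CH:3][CH:6]=[CH:9][C@@:5]1(C)[C:4](=O)OC>>CCO[C:8]1=[C:5](C)[C@H:9]([C:4](=O)OC)[CH:6]=[CH:3]1`.

The step drawn here, read from left to right, is a [1,5]-sigmatropic shift of an acyl group around a cyclopentadiene ring.

Start with the drawing. The ring has five carbons. In the reactant C5 is the one saturated ring carbon, and it carries a methyl group and the ester carbon C4. C8 carries the ethoxy group and is double-bonded to C3, while C6 and C9 share the other ring double bond. C9 is the ring neighbour of C5 that bears a hydrogen. To reach the product, C4-C5 breaks and C4-C9 forms. The ring bonds shift with it: C5-C8 rises to a double bond, C6-C3 rises to a double bond, C9-C6 drops to a single bond and C3-C8 drops to a single bond. C9 becomes the new saturated ring carbon, holding its hydrogen and the ester group, and C5 keeps its methyl group.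

The forecaster reasoned that an ester carbon should be a good group to migrate because its carbonyl could accept electron density from the diene as the bond to C5 loosened. It expected a barrier well below that of a simple alkyl group on the same ring, and it expected a step that would still need thermal activation. The ethoxy group and the methyl group should make the ring electron-rich, and that should help the accepting carbonyl and bring the barrier down a little further. The forecaster inferred a figure for the barrier from these points.

The forecaster thought the product should be the more stable end because the new alkene between C5 and C8 would be tetrasubstituted and conjugated with the ethoxy donor. It reasoned that the reactant would hold the quaternary carbon next to that donor with no such conjugation, but this was a mistake, since the ethoxy group is already conjugated with the C3-C8 double bond in the reactant. It argued that this presumed energy gain should pull the transition state slightly toward the reactant side. It expected C4-C5 to be a bit shorter than C4-C9 at that point, and it expected both bonds to be strongly stretched. The forecaster pictured C4 bridging C5 and C9 across one edge of the ring, with both partial bonds present at once. It judged the transition state central since the two partial bonds should be of similar length in a single bridging event.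

The calculation locates a saddle point with a single imaginary frequency of 608i cm-1. Along the reaction coordinate, the path runs in one stage. For the height of the climb, barriers are counted from the minimum at the reactant end of the path; unless something else is named they are given in electronic energy, in the gas phase, at ωB97M-V/def2-TZVP//B3LYP-D3(BJ)/def2-SVP. The climb comes out as a 32.3 kcal/mol barrier in electronic energy above the minimum at the reactant end of the path at ωB97M-V/def2-TZVP//B3LYP-D3(BJ)/def2-SVP in the gas phase. The blind forecast of 28.0 kcal/mol for the barrier in electronic energy above the minimum at the reactant end of the path at ωB97M-V/def2-TZVP//B3LYP-D3(BJ)/def2-SVP in the gas phase came out 4.3 kcal/mol too low. The step as a whole carries a reaction energy of 0.8 kcal/mol in electronic energy between the minima at the two ends of the path at ωB97M-V/def2-TZVP//B3LYP-D3(BJ)/def2-SVP in the gas phase.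

Now the geometry around the moving carbon. The optimised saddle point has a C4-C9 distance of 1.80 Å at the transition state. The forecast of 2.20 Å for C4-C9 came out 0.40 Å too long. The product has a C4-C9 distance of 1.52 Å at the product end of the path. The starting structure has a C4-C5 distance of 1.53 Å at the reactant end of the path. The saddle point has a C4-C5 distance of 1.82 Å at the transition state. The forecast of 2.08 Å for C4-C5 came out 0.26 Å too long. C4-C9 at the transition state, 1.80 Å, and C4-C5, 1.82 Å, are about the same.

For how far the change has run, by bond order is meant the Wiberg bond order in the IAO basis, by charge the IAO charge, at B3LYP-D3(BJ)/def2-SVP. At C4 the saddle point has C4-C9 with a bond order of 0.50 at the transition state and C4-C5 with a bond order of 0.48. At C8 the ring has C5-C8 with a bond order of 1.24 and C3-C8 with a bond order of 1.37. At C6 it has C6-C3 with a bond order of 1.45 and C9-C6 with a bond order of 1.31. Along the path C4-C9 and C4-C5 change together. C4-C9 has covered 52% of the way to its product bond order at the transition state, and C4-C5 has covered 48% of the way to its product bond order. On average the two forming and breaking bonds stand at 50% of their change in bond order. As to the position of the saddle point on the path, the blind forecast that the transition state would be central holds: the saddle point is central.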